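Two new bonds have to be made in `[CH:6]#[N+:2][CH2-:5].C=CC[CH:8]=[CH2:7]>>C=CC[C@H:8]1[CH:6]=[N:2][CH2:5][CH2:7]1`: C6-C8 closes at one end and C5-C7 at the other. No bond is drawn as broken outright, C8-C7 drops to a single bond, and N2-C6 drops from a triple to a double bond. C8 and C7 are the two carbons of one double bond of `C=CC[CH:8]=[CH2:7]`, while C6 and C5 are the two carbon ends of `C#[N+][CH2-]`. The chain on C8 keeps its own double bond as drawn. The product carries a five-membered ring that holds one nitrogen.

The step drawn here, read from left to right, is a 1,3-dipolar cycloaddition of a nitrile ylide to an alkene.

How high is the barrier of this step? What becomes of that number when the kind of energy changes, and what when the count starts elsewhere?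

For all that comes next, energies are given in electronic energy at ωB97M-V/def2-TZVP//B3LYP-D3(BJ)/def2-SVP in the gas phase and a barrier is counted from the separated molecules, unless something else is named. The bare electronic energy is the starting kind: the calculation gives an 8.2 kcal/mol barrier in electronic energy above the separated molecules at ωB97M-V/def2-TZVP//B3LYP-D3(BJ)/def2-SVP in the gas phase. Zero-point energy brings a 9.7 kcal/mol barrier in electronic energy with zero-point energy above the separated molecules at ωB97M-V/def2-TZVP//B3LYP-D3(BJ)/def2-SVP in the gas phase. Enthalpy gives an 8.9 kcal/mol barrier in enthalpy above the separated molecules at ωB97M-V/def2-TZVP//B3LYP-D3(BJ)/def2-SVP in the gas phase.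

The free energy of activation is the Gibbs energy difference between the saddle point and its starting state, the quantity that a rate constant in transition state theory takes in its exponent. The harmonic treatment of the vibrations gives a 20.7 kcal/mol barrier in free energy (harmonic, 1 atm) above the separated molecules at ωB97M-V/def2-TZVP//B3LYP-D3(BJ)/def2-SVP in the gas phase. With the low modes after Grimme, the calculation arrives at a 21.1 kcal/mol barrier in free energy (low modes after Grimme, 1 atm) above the separated molecules at ωB97M-V/def2-TZVP//B3LYP-D3(BJ)/def2-SVP in the gas phase. The other standard state brings, in the harmonic treatment, an 18.8 kcal/mol barrier in free energy (harmonic, 1 M) above the separated molecules at ωB97M-V/def2-TZVP//B3LYP-D3(BJ)/def2-SVP in the gas phase. With the low modes after Grimme, that standard state brings a 19.2 kcal/mol barrier in free energy (low modes after Grimme, 1 M) above the separated molecules at ωB97M-V/def2-TZVP//B3LYP-D3(BJ)/def2-SVP in the gas phase.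

From where is the barrier counted? A second zero gives an 11.2 kcal/mol barrier in electronic energy above the complex of the two partners at ωB97M-V/def2-TZVP//B3LYP-D3(BJ)/def2-SVP in the gas phase. Its free-energy counterpart is a 15.1 kcal/mol barrier in free energy (harmonic, 1 M) above the complex of the two partners at ωB97M-V/def2-TZVP//B3LYP-D3(BJ)/def2-SVP in the gas phase. The gap between the two zeros has its own number. Counted from the complex of the two partners the barrier in electronic energy at B3LYP-D3(BJ)/def2-SVP in the gas phase is 3.6 kcal/mol higher than counted from the separated molecules. Keep basis-set superposition in mind: with a double-zeta basis, partners that sit close use each other's basis functions, so the complex and the saddle point both come out a few kcal/mol too low relative to the separated molecules.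

Where does the step lead? The path has a reaction energy that comes to -67.1 kcal/mol in electronic energy between the minima at the two ends of the path at B3LYP-D3(BJ)/def2-SVP in the gas phase. The step shows a reaction energy that comes to -73.4 kcal/mol in electronic energy between the minima at the two ends of the path at ωB97M-V/def2-TZVP//B3LYP-D3(BJ)/def2-SVP in the gas phase.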